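Which bonds have to be made and broken in `COc1ccccc1[S@@:1](=O)[O:7][CH2:5][CH:9]=[CH2:8]>>COc1ccccc1[S@:1](=O)([CH2:8][CH:9]=[CH2:5])=[O:7]`, and what stands on each side of this step?

C8-S1 has to form and C5-O7 has to break. The step drawn here, read from left to right, is a [2,3] rearrangement of an allyl sulfinate to an allyl sulfone. On the left stands `[CH2:8]=[CH:9][CH2:5][O:7][S@:1](=O)c1ccccc1OC`, a benzene ring with a methoxy group on the carbon next to the one bearing sulfur. S1 has three partners there: that ring carbon, a doubly bonded oxygen, and O7 through a single bond. O7 carries the allyl chain through C5, a methylene carbon. C5 is singly bonded to C9, a carbon with one hydrogen, and C9 is doubly bonded to the terminal methylene carbon C8. On the right stands `[CH2:5]=[CH:9][CH2:8][S:1](=O)(=[O:7])c1ccccc1OC`, in which S1 has four partners: the ring carbon, the doubly bonded oxygen, O7 and C8. O7-S1 rises to a double bond, and O7 is then bonded to sulfur alone. In the chain, C8-C9 drops to a single bond and C9-C5 rises to a double bond, which makes C5 the terminal methylene carbon of the product's allyl group. S1, O7, C5, C9 and C8 are the five atoms of the ring at the transition state.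

The energies are electronic, in the gas phase; each reaction energy is taken between the reactant and the product, each at its lowest located minimum; the geometries come from B3LYP-D3(BJ)/def2-SVP and stay the same at both levels. At B3LYP-D3(BJ)/def2-SVP this step's reaction energy is 1.7 kcal/mol; at ωB97M-V/def2-TZVP it is -12.1 kcal/mol: a shift of -13.8 kcal/mol; so the reaction energy changes sign with the level. Among the 97 steps counted for this class, the median shift is -14.6 kcal/mol and eight of ten fall between -15.5 kcal/mol and -13.5 kcal/mol; this step, one of those counted, lies inside that span. As to a further step of the class, the class's rule gives that step's reaction energy at ωB97M-V/def2-TZVP as the one at B3LYP-D3(BJ)/def2-SVP less 14.6 kcal/mol; 1.1 kcal/mol is the margin, as far as that span reaches from the median; it is the shift's spread that the margin measures: how near either level comes to the true value is another matter. Worked on this step, 1.7 kcal/mol less 14.6 kcal/mol makes -12.9 kcal/mol, against -12.1 kcal/mol at ωB97M-V/def2-TZVP; the two values lie 0.8 kcal/mol apart, inside the margin.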